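Start with the drawing, and with the groups that you find on and next to the reacting atoms: `c1cc[c:3]([O:5]/[CH:2]=[N:8]/C2CC2)cc1>>c1cc[c:3]([N:8](C2CC2)[CH:2]=[O:5])cc1`. As drawn, from left to right, this step is a Chapman rearrangement. What do you have on the left? A phenyl imidate: C3 is a carbon of the phenyl ring, and it carries O5. O5 has a second single bond, to C2. What does C2 carry? One hydrogen, and a double bond to N8. N8 bears a cyclopropyl group, attached through one of the carbons of that ring. And on the right? You have a formamide with two groups on its nitrogen: N8 carries the phenyl ring through C3, the cyclopropyl group, and C2, and C2 has its hydrogen and a double bond to O5. Which bonds are new on the product side, and which are gone? C3-N8 forms, and C3-O5 breaks. The ring carbon C3 passes from O5 to N8, from one end of the three-atom chain O5, C2, N8 to the other. Within that chain, O5-C2 rises to a double bond and C2-N8 drops to a single bond. Count the neighbours as well: N8 has two on the left, C2 and the cyclopropyl carbon, and three on the right. O5 has two on the left and one on the right, C2. The energies are electronic, in the gas phase; by reaction energy is meant the difference between the reactant and the product, each at its lowest located minimum; one set of geometries, optimised at B3LYP-D3(BJ)/def2-SVP, serves both levels. From M06-2X/def2-TZVP to ωB97M-V/def2-TZVP this step's reaction energy goes from -18.3 kcal/mol to -19.4 kcal/mol: a shift of -1.1 kcal/mol. Within the class, over 151 counted steps, the median shift is -1.2 kcal/mol, with eight of ten between -1.7 kcal/mol and -0.7 kcal/mol; among those counted, this step lies inside that span. On a further step of the class, the estimate of the reaction energy at ωB97M-V/def2-TZVP is the value at M06-2X/def2-TZVP less 1.2 kcal/mol, give or take 0.5 kcal/mol, as far as that span reaches from the median; what the margin covers is the shift's spread among the counted steps, not the error of either level. For this step the rule yields -18.3 kcal/mol less 1.2 kcal/mol, that is -19.5 kcal/mol; at ωB97M-V/def2-TZVP the calculation gives -19.4 kcal/mol; the difference, 0.1 kcal/mol, is inside the margin.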